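What happens in this step, `[CH:7]#[N+:2][CH2-:4].FC[C:3]#[CH:5]>>FC[C:3]1=[CH:5][CH2:4][N:2]=[CH:7]1`, and how high is its barrier?

Start with what sits at the reacting atoms. The alkyne carries a fluoromethyl group on C3 and a hydrogen on C5. In the ylide, C7 is a terminal carbon with one hydrogen, triple-bonded to N2, and C4 is a methylene end with a formal negative charge, singly bonded to N2, which bears the formal positive charge. The step drawn here, read from left to right, is a 1,3-dipolar cycloaddition of a nitrile ylide to an alkyne. Two bonds form, C7-C3 and C4-C5, each joining one end of the ylide to one end of the alkyne. A ring of five atoms closes, made up of C3, C5, C4, N2 and C7. C3-C5, a triple bond in the alkyne, is a double bond in the product. The carbon-nitrogen triple bond of the ylide ends as a double bond in the ring, and N2 and C4 carry no formal charge in the product.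

The level is B3LYP-D3(BJ)/def2-SVP throughout, and the kind of energy is electronic; the structures are the gas-phase ones throughout, and a solvent model is laid on them in single-point calculations; as its zero a barrier has the separated molecules. This step has a barrier of 3.2 kcal/mol in the gas phase and one of 4.1 kcal/mol in a conductor-like polarizable continuum model of toluene: the change of medium shifts the barrier by +0.9 kcal/mol. Looking at all 305 counted steps of this class, the median shift of the barrier is +1.0 kcal/mol; eight of ten lie between +0.6 kcal/mol and +1.4 kcal/mol; this step belongs to those counted and lies within that span. As for a further step of this class, the barrier in the gas phase plus 1.0 kcal/mol serves as the estimate of the one in the conductor-like model of toluene; the margin that goes with the estimate is 0.4 kcal/mol, the span's greatest distance from the median; that margin is on the change of medium alone. With this step's own numbers the rule reads 3.2 kcal/mol plus 1.0 kcal/mol, or 4.2 kcal/mol, while the conductor-like model of toluene gives 4.1 kcal/mol, and that leaves 0.1 kcal/mol, inside the margin; had nothing been added, 0.9 kcal/mol would lie between the two.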